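In `CC(C)C[C@@H]1C[C@H:6]2[N:4]=[N:2][C@@H:5]1[CH:9]=[N:1]2` the carbons C5 and C6 are bridgeheads, each bearing one hydrogen. C5 is bonded to N2, to C9 and to the ring carbon that carries the isobutyl group. C6 is bonded to N4, to N1 and to a ring methylene. The isobutyl group therefore stands next to C5 and on no reacting atom, and the methylene lies between its carbon and C6.

What joins the two bridgeheads? Three bridges of two atoms each. N2 and N4 form one, joined by a double bond. C9, which bears one hydrogen, and N1 form the second, also joined by a double bond. The third is the saturated pair, the isobutyl-bearing carbon and the methylene. Any two bridges and the bridgeheads make a six-membered ring, so the drawn molecule holds three such rings.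

What does the reaction make of this cage? As drawn, it is `CC(C)C[C@@H]1C[C@H:6]2[N:4]=[N:2][C@@H:5]1[CH:9]=[N:1]2>>CC(C)C[C@@H]1C[CH:6]=[N:1][CH:9]=[CH:5]1.[N:2]#[N:4]`. N2 and N4 stay bonded to each other and leave as one molecule, `N#N`. The other product, `CC(C)C[C@H]1[CH:5]=[CH:9][N:1]=[CH:6]C1`, keeps a six-membered ring of C5, C9, N1, C6, the methylene and the isobutyl-bearing carbon. Of the three stereocentres drawn in the reactant, this last carbon is the one that remains.

Which bonds are at stake? Two bonds break, C5-N2 and N4-C6, one at each bridgehead. In the new ring, the atoms C6, N1, C9 and C5 form a chain with a double bond at each end and a single bond in the middle. The two saturated ring atoms change no bond in this step.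

How high is the barrier to this loss of dinitrogen?

Energies are electronic, at B3LYP-D3(BJ)/def2-SVP; the barrier is counted from the minimum at the reactant end of the path; each number in a solvent rests on single points at the gas-phase geometries and is set against the gas phase; 0.5 kcal/mol or less counts as about the same. The calculation finds a barrier of 7.9 kcal/mol in the gas phase for this step.

For acetonitrile, the conductor-like model raises the barrier by 1.9 kcal/mol; SMD raises it by 2.5 kcal/mol. For toluene, the conductor-like model raises the barrier by 1.1 kcal/mol; SMD raises it by 1.2 kcal/mol. Of the two solvents in the conductor-like model, acetonitrile gives the higher barrier, by 0.8 kcal/mol.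

Charges are IAO charges. The labelled atoms are, as drawn, the bridgehead carbons C5 and C6, the bridge nitrogens N2 and N4, and the bridge atoms C9 and N1; at them C5-N2 and N4-C6 break, C5-C9 rises to a double bond, C6-N1 rises to a double bond, N2-N4 rises to a triple bond and N1-C9 drops to a single bond. Signs aside, the labelled atoms bear about as much charge at the transition state as at the reactant end of the path. Of every 100 steps computed alike whose labelled atoms bear about as much charge, signs aside, at the transition state, acetonitrile in the conductor-like model lowers the barrier in 51, leaves it about the same in 33 and raises it in 16: this step is one of the 16 with the higher barrier; in SMD acetonitrile raises this step's barrier.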